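Good morning, everyone. We start at the reactant end of the path, with every bond as drawn on the left of this scheme: `COc1ccccc1[C:8](=[O:5])[C:6](C)(C)[C:7](=[O:2])[O-:3]>>COc1ccccc1[C:8]([O-:5])=[C:6](C)C.[C:7](=[O:2])=[O:3]`.

The step drawn here, read from left to right, is a loss of carbon dioxide from a beta-keto carboxylate.

Read the left side with me, atom by atom. You have one anion, `COc1ccccc1[C:8](=[O:5])[C:6](C)(C)[C:7](=[O:2])[O-:3]`. Its benzene ring carries a methoxy group and, on the neighbouring ring carbon, the carbonyl carbon C8, which holds O5 by a double bond. Next to C8 stands C6, and you can count four carbon neighbours on C6: C8, C7 and two methyl carbons. C7 is the carboxylate carbon, with O2 drawn double and O3 drawn single and carrying the negative charge.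

Now read the right side. There you find two species, `COc1ccccc1[C:8]([O-:5])=[C:6](C)C` and `[O:2]=[C:7]=[O:3]`. C7 has gone off with both of its oxygens as carbon dioxide, and the negative charge is now drawn on O5. One bond breaks as drawn, and that is C7-C6. Three other bonds change their drawn order: O3-C7 rises to a double bond, C6-C8 rises to a double bond, and C8-O5 drops to a single bond. Keep your eye on C7-C6, the one bond that comes apart.

You need two conventions for all that comes next. The level is B3LYP-D3(BJ)/ma-def2-SVP (with p functions on hydrogen) in a conductor-like polarizable continuum model of water, the energies are given in electronic energy and a barrier is counted from the minimum at the reactant end of the path, unless something else is named; the geometries were optimised in that medium too. The bond orders are of Wiberg's kind, in the IAO basis and the charges are IAO charges. Along the path the bonds change in one stage.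

Look at C7-C6 on the calculated path: the point at 6% of the stretch of the path in which the bonds change has an electronic energy at B3LYP-D3(BJ)/ma-def2-SVP (with p functions on hydrogen) in a conductor-like polarizable continuum model of water of 3.3 kcal/mol above the minimum at the reactant end of the path, with 1.72 Å for C7-C6 (bond order 0.77).

Where does C7-C6 make its change? C7-C6 has made half of its change by 47% of the stretch of the path in which the bonds change.

Where does the transition state lie? 86% of that stretch lies before the transition state.

And how far has the breaking bond come there? Early or late is judged here by the bond order: the breaking bond has come 89% of its way at the transition state (early under 40%, late over 60%), which makes it late; the place on the way, in per cent of the stretch, is a second measure.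

How high is that transition state? In the calculation the climb comes out as a 19.9 kcal/mol barrier at B3LYP-D3(BJ)/ma-def2-SVP (with p functions on hydrogen) in a conductor-like polarizable continuum model of water, in electronic energy, above the minimum at the reactant end of the path. Beside it stands a 21.7 kcal/mol barrier at ωB97M-V/def2-TZVP//B3LYP-D3(BJ)/ma-def2-SVP (with p functions on hydrogen) in a conductor-like polarizable continuum model of water, in electronic energy, above the minimum at the reactant end of the path.

Look once more at C7-C6, with C7 now on its way to carbon dioxide: the point at 99% of the stretch of the path in which the bonds change has an electronic energy at B3LYP-D3(BJ)/ma-def2-SVP (with p functions on hydrogen) in a conductor-like polarizable continuum model of water of 19.8 kcal/mol above the minimum at the reactant end of the path, with 2.74 Å for C7-C6 (bond order 0.06). For the step as drawn, the calculation finds a 19.2 kcal/mol reaction energy at B3LYP-D3(BJ)/ma-def2-SVP (with p functions on hydrogen) in a conductor-like polarizable continuum model of water, in electronic energy, between the minima at the two ends of the path.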